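Let us put the step on the board, `C[C:4](=[C:10](N)[NH2:8])[NH:9][CH2:1][CH3:7]>>C/[C:4]([C:10](=[NH2+])[NH-:8])=[NH+:9]/[CH2-:1].[CH4:7]`, and name the bonds it has to make and break: C7-H8 forms, while C1-C7 and N8-H8 break. Reading the labels, H8 sits on N8 in the reactant, and C7 is the methyl end of the ethyl group on N9. H8 and C7 end up in methane, `C`. C10 carries N8 and a second amino group, C4 carries N9 and a methyl group, and C10-C4 drops to a single bond as drawn, while C4-N9 and the bond from C10 to its second nitrogen rise to double bonds. The other product, `[CH2-:1]/[NH+:9]=[C:4](/C)[C:10]([NH-:8])=[NH2+]`, is drawn with four formal charges: a minus on C1, a minus on N8, a plus on N9 and a plus on the second nitrogen of C10.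

We have the saddle point and the minima on both sides from an optimisation at B3LYP-D3(BJ)/def2-SVP in the gas phase. Every other level on our board is a single point on those structures. How high does this saddle point stand? What energy separates the two ends of the path? And how far do those numbers differ from level to level?

Unless something else is named, an energy here is an electronic energy at B3LYP-D3(BJ)/def2-SVP in the gas phase, and a barrier is counted from the minimum at the reactant end of the path. The climb comes out as a barrier in electronic energy above the minimum at the reactant end of the path at B3LYP-D3(BJ)/def2-SVP in the gas phase that comes to 67.9 kcal/mol. The step as a whole carries a reaction energy of 25.6 kcal/mol in electronic energy between the minima at the two ends of the path at B3LYP-D3(BJ)/def2-SVP in the gas phase.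

Now we leave the structures untouched and go through the names on the board in order. For the saddle point the calculation has a barrier in electronic energy above the minimum at the reactant end of the path at B3LYP/def2-SVP//B3LYP-D3(BJ)/def2-SVP in the gas phase that comes to 68.9 kcal/mol. For the whole step we read a reaction energy of 24.1 kcal/mol in electronic energy between the minima at the two ends of the path at B3LYP/def2-SVP//B3LYP-D3(BJ)/def2-SVP in the gas phase. Going from B3LYP-D3(BJ)/def2-SVP to B3LYP/def2-SVP//B3LYP-D3(BJ)/def2-SVP, in electronic energy in the gas phase, moves the barrier, counted from the minimum at the reactant end of the path, by 0.9 kcal/mol, which counts as about the same.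

Last on the board, the saddle point costs a barrier in electronic energy above the minimum at the reactant end of the path at M06-2X/def2-TZVP//B3LYP-D3(BJ)/def2-SVP in the gas phase that comes to 75.1 kcal/mol. The whole step comes to a reaction energy of 31.6 kcal/mol in electronic energy between the minima at the two ends of the path at M06-2X/def2-TZVP//B3LYP-D3(BJ)/def2-SVP in the gas phase. Going from B3LYP-D3(BJ)/def2-SVP to M06-2X/def2-TZVP//B3LYP-D3(BJ)/def2-SVP, in electronic energy in the gas phase, raises the barrier, counted from the minimum at the reactant end of the path, by 7.2 kcal/mol.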